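`C[S@@:2](=O)[O:7][CH2:1][C:9](c1ccc(F)cc1)=[CH2:6]`

At the saddle point of this step the reacting atoms form a ring of five atoms, S2, O7, C1, C9 and C6; the step as drawn is `C[S@@:2](=O)[O:7][CH2:1][C:9](c1ccc(F)cc1)=[CH2:6]>>C[S@:2](=O)([CH2:6][C:9](c1ccc(F)cc1)=[CH2:1])=[O:7]`. In the reactant `[CH2:6]=[C:9]([CH2:1][O:7][S@@:2](C)=O)c1ccc(F)cc1`, the sulfur S2 bears a methyl group and an oxo oxygen and is bonded through O7 to the methylene carbon C1. C1 stands on C9, which carries the fluorophenyl ring and is double-bonded to the terminal carbon C6. In the product `[CH2:1]=[C:9]([CH2:6][S:2](C)(=O)=[O:7])c1ccc(F)cc1`, S2 is bonded to C6 and carries two oxo oxygens, one of them O7, and C1 is now the methylene end of the double bond. Reading the two structures side by side, the new bond C6-S2 forms and C1-O7 breaks. In the same step, C9-C1 rises to a double bond, C6-C9 drops to a single bond and O7-S2 gains double-bond character. As drawn, from left to right, this step is a [2,3] rearrangement of an allyl sulfinate to an allyl sulfone.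

The saddle point and the minima on both sides were optimised at B3LYP-D3(BJ)/def2-SVP, and each of the other five levels discussed here is a single point on those geometries. How high is the barrier at each level? How far does the number differ from one level to another? Energies are given in electronic energy at B3LYP-D3(BJ)/def2-SVP in the gas phase, unless something else is named, and a barrier is counted from the reactant at its lowest located minimum.

Consider the shifts before the barriers themselves. The basis set alone differs in the opening comparison: in electronic energy in the gas phase, the change from B3LYP-D3(BJ)/def2-SVP to B3LYP-D3(BJ)/6-31G(d)//B3LYP-D3(BJ)/def2-SVP lowers the barrier, counted from the reactant at its lowest located minimum, by 2.4 kcal/mol. The next level keeps the original basis set and differs in the dispersion term alone: in electronic energy in the gas phase, the change from B3LYP-D3(BJ)/def2-SVP to B3LYP/def2-SVP//B3LYP-D3(BJ)/def2-SVP moves the barrier, counted from the reactant at its lowest located minimum, by 0.6 kcal/mol, which counts as about the same. The basis set and the dispersion term both differ in the third comparison: in electronic energy in the gas phase, the change from B3LYP-D3(BJ)/def2-SVP to B3LYP/6-31G(d)//B3LYP-D3(BJ)/def2-SVP lowers the barrier, counted from the reactant at its lowest located minimum, by 1.7 kcal/mol. The remaining two levels use another functional, each with a basis set of its own. For the first of these, in electronic energy in the gas phase, the change from B3LYP-D3(BJ)/def2-SVP to ωB97X-D/6-311+G(d,p)//B3LYP-D3(BJ)/def2-SVP raises the barrier, counted from the reactant at its lowest located minimum, by 2.3 kcal/mol. For the second, in electronic energy in the gas phase, the change from B3LYP-D3(BJ)/def2-SVP to ωB97X-D/def2-TZVP//B3LYP-D3(BJ)/def2-SVP lowers the barrier, counted from the reactant at its lowest located minimum, by 2.1 kcal/mol.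

Now the barriers, with the levels in the same order. The starting point is a barrier in electronic energy above the reactant at its lowest located minimum at B3LYP-D3(BJ)/def2-SVP in the gas phase that comes to 36.9 kcal/mol. The opening single point gives a barrier in electronic energy above the reactant at its lowest located minimum at B3LYP-D3(BJ)/6-31G(d)//B3LYP-D3(BJ)/def2-SVP in the gas phase that comes to 34.5 kcal/mol. The next entry in the series is a barrier in electronic energy above the reactant at its lowest located minimum at B3LYP/def2-SVP//B3LYP-D3(BJ)/def2-SVP in the gas phase that comes to 37.5 kcal/mol. The third single point gives a barrier in electronic energy above the reactant at its lowest located minimum at B3LYP/6-31G(d)//B3LYP-D3(BJ)/def2-SVP in the gas phase that comes to 35.2 kcal/mol. The step then has a barrier in electronic energy above the reactant at its lowest located minimum at ωB97X-D/6-311+G(d,p)//B3LYP-D3(BJ)/def2-SVP in the gas phase that comes to 39.2 kcal/mol. The series closes with a barrier in electronic energy above the reactant at its lowest located minimum at ωB97X-D/def2-TZVP//B3LYP-D3(BJ)/def2-SVP in the gas phase that comes to 34.8 kcal/mol.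

What remains is the energy of the product side against the reactant side, again level by level. The calculation starts from a reaction energy of 4.3 kcal/mol in electronic energy between the separate, relaxed molecules of the two sides at B3LYP-D3(BJ)/def2-SVP in the gas phase. The opening single point yields a reaction energy of -0.2 kcal/mol in electronic energy between the separate, relaxed molecules of the two sides at B3LYP-D3(BJ)/6-31G(d)//B3LYP-D3(BJ)/def2-SVP in the gas phase. The two levels that follow yield a reaction energy of 5.9 kcal/mol in electronic energy between the separate, relaxed molecules of the two sides at B3LYP/def2-SVP//B3LYP-D3(BJ)/def2-SVP in the gas phase and a reaction energy of 1.4 kcal/mol in electronic energy between the separate, relaxed molecules of the two sides at B3LYP/6-31G(d)//B3LYP-D3(BJ)/def2-SVP in the gas phase. The step then has a reaction energy of -2.4 kcal/mol in electronic energy between the separate, relaxed molecules of the two sides at ωB97X-D/6-311+G(d,p)//B3LYP-D3(BJ)/def2-SVP in the gas phase. The series of single points closes with a reaction energy of -14.1 kcal/mol in electronic energy between the separate, relaxed molecules of the two sides at ωB97X-D/def2-TZVP//B3LYP-D3(BJ)/def2-SVP in the gas phase.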